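What has to be known starts with the drawing: `CC(=O)[C@:1]1(C(F)(F)F)[CH2:7][C:4](=O)[O:8]1>>CC(=O)[C:1](C(F)(F)F)=[CH2:7].O=[C:4]=[O:8]`. The reactant on the left holds a four-membered ring. C1 bears an acetyl group and the trifluoromethyl group, C7 is a methylene carbon, and C4 carries the carbonyl oxygen of the ring, with O8 linking C4 back to C1. Comparing the two sides, C7-C4 breaks and C1-O8 breaks, while C7-C1 rises to a double bond and O8-C4 rises to a double bond.

The step drawn here, read from left to right, is a loss of carbon dioxide from a beta-lactone ([2+2] cycloreversion to an alkene).

How high is the saddle point between these two ends? And before one number may be called the barrier, what has to be specified: which kind of energy, which level, which medium? Those terms come before any value: what follows is electronic energy at ωB97M-V/def2-TZVP on geometries from B3LYP-D3(BJ)/def2-SVP in the gas phase wherever nothing else is named, with each barrier counted from the reactant at its lowest located minimum. For this step the calculation finds a barrier in electronic energy above the reactant at its lowest located minimum at ωB97M-V/def2-TZVP//B3LYP-D3(BJ)/def2-SVP in the gas phase that comes to 48.1 kcal/mol.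

Is a bare electronic energy enough? What does zero-point energy do? The step shows a barrier in electronic energy with zero-point energy above the reactant at its lowest located minimum at ωB97M-V/def2-TZVP//B3LYP-D3(BJ)/def2-SVP in the gas phase that comes to 46.0 kcal/mol. And the enthalpy? Here the step has a barrier in enthalpy above the reactant at its lowest located minimum at ωB97M-V/def2-TZVP//B3LYP-D3(BJ)/def2-SVP in the gas phase that comes to 46.2 kcal/mol.

The free energy of activation is the free energy of the transition state minus that of the starting minimum. In the calculation the step carries a barrier in free energy (harmonic, 1 atm) above the reactant at its lowest located minimum at ωB97M-V/def2-TZVP//B3LYP-D3(BJ)/def2-SVP in the gas phase that comes to 45.9 kcal/mol. What about the treatment of the low modes? The answer is a barrier in free energy (low modes after Grimme, 1 atm) above the reactant at its lowest located minimum at ωB97M-V/def2-TZVP//B3LYP-D3(BJ)/def2-SVP in the gas phase that comes to 45.8 kcal/mol. And the standard state? The step then has a barrier in free energy (harmonic, 1 M) above the reactant at its lowest located minimum at ωB97M-V/def2-TZVP//B3LYP-D3(BJ)/def2-SVP in the gas phase that comes to 45.9 kcal/mol. Alongside it stands a barrier in free energy (low modes after Grimme, 1 M) above the reactant at its lowest located minimum at ωB97M-V/def2-TZVP//B3LYP-D3(BJ)/def2-SVP in the gas phase that comes to 45.8 kcal/mol.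

A sceptic still asks whether the value belongs to the step or to the method. Keeping the structures and changing the level tests that: on the geometries optimised at B3LYP-D3(BJ)/def2-SVP, the saddle point's and those of the minima on both sides, the barrier in electronic energy above the reactant at its lowest located minimum in the gas phase comes to 41.6 kcal/mol at B3LYP-D3(BJ)/def2-SVP, 50.3 kcal/mol at M06-2X/6-31G(d), 45.4 kcal/mol at PBE0-D3(BJ)/def2-TZVP and 48.1 kcal/mol at ωB97M-V/def2-TZVP. How far does each single-point level sit from the level of the geometries themselves? In electronic energy in the gas phase, the change from B3LYP-D3(BJ)/def2-SVP to M06-2X/6-31G(d)//B3LYP-D3(BJ)/def2-SVP raises the barrier, counted from the reactant at its lowest located minimum, by 8.7 kcal/mol. Likewise, in electronic energy in the gas phase, the change from B3LYP-D3(BJ)/def2-SVP to PBE0-D3(BJ)/def2-TZVP//B3LYP-D3(BJ)/def2-SVP raises the barrier, counted from the reactant at its lowest located minimum, by 3.8 kcal/mol.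

One question remains about the surroundings: does a continuum medium move the saddle point? Going from the gas phase to a conductor-like polarizable continuum model of acetonitrile at B3LYP-D3(BJ)/def2-SVP, in electronic energy, moves the barrier, counted from the reactant at its lowest located minimum, by 0.8 kcal/mol, which counts as about the same. In the second model of that solvent, going from the gas phase to the SMD (solvation model based on density) continuum model of acetonitrile at B3LYP-D3(BJ)/def2-SVP, in electronic energy, moves the barrier, counted from the reactant at its lowest located minimum, by 0.8 kcal/mol, which counts as about the same. Then a second solvent: going from the gas phase to a conductor-like polarizable continuum model of toluene at B3LYP-D3(BJ)/def2-SVP, in electronic energy, moves the barrier, counted from the reactant at its lowest located minimum, by 0.5 kcal/mol, which counts as about the same. Its second model remains to be checked: going from the gas phase to the SMD (solvation model based on density) continuum model of toluene at B3LYP-D3(BJ)/def2-SVP, in electronic energy, moves the barrier, counted from the reactant at its lowest located minimum, by 0.4 kcal/mol, which counts as about the same.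

Where does the step lead? The path closes with a reaction energy in electronic energy between the minima at the two ends of the path at B3LYP-D3(BJ)/def2-SVP in the gas phase that comes to -17.8 kcal/mol. Beside it stands a reaction energy in electronic energy between the minima at the two ends of the path at ωB97M-V/def2-TZVP//B3LYP-D3(BJ)/def2-SVP in the gas phase that comes to -15.2 kcal/mol.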